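Bonds to make and break in `Br[C:8]#[N+:7][O-:6].CC[C:2]#[C:9]C>>CC[c:2]1[o:6][n:7][c:8](Br)[c:9]1C`: C8-C9 and O6-C2 are new, and C8-N7 and C9-C2 are triple bonds on the left that stand as ring bonds on the right.

As drawn, from left to right, this step is a 1,3-dipolar cycloaddition of a nitrile oxide to an alkyne.

On the left, `[O-:6][N+:7]#[C:8]Br` is bromonitrile oxide, a chain of bromine, C8, N7 and O6, with a formal plus on N7 and a formal minus on O6. Its partner `C[C:9]#[C:2]CC` is an alkyne of five carbons, with a methyl group on C9 and an ethyl group on C2. The right side is one molecule, `CC[c:2]1[o:6][n:7][c:8](Br)[c:9]1C`, an isoxazole: a five-membered ring running O6, N7, C8, C9, C2 and back to O6, and it carries no formal charges. O6 is a ring atom there, between N7 and C2. None of C2, C8 and C9 bears a hydrogen on either side.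

Both levels are run on one set of geometries, from B3LYP-D3(BJ)/def2-SVP; a reaction energy is the difference between the separate, relaxed molecules of the two sides; all energies are electronic energies in the gas phase.

For this step the calculation gives a reaction energy of -88.0 kcal/mol at B3LYP-D3(BJ)/def2-SVP and of -92.4 kcal/mol at ωB97M-V/def2-TZVP; the shift is -4.4 kcal/mol.

In this class, with 231 steps counted, the shift has a median of -3.5 kcal/mol, eight of ten from -4.5 kcal/mol to -2.6 kcal/mol; this step, one of those counted, lies inside that span.

Given a further step of the class, the class's rule gives its reaction energy at ωB97M-V/def2-TZVP as the one at B3LYP-D3(BJ)/def2-SVP less 3.5 kcal/mol; the margin is 1.0 kcal/mol (how far the span above reaches from its median); such a margin covers the move from one level to the other and says nothing of the error left at the second.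

This step by the rule: -88.0 kcal/mol less 3.5 kcal/mol comes to -91.5 kcal/mol, against -92.4 kcal/mol at ωB97M-V/def2-TZVP, 0.9 kcal/mol away, inside the margin.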